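In the step `C[C:10]#[N+:4][N-:7]/[CH:9]=[C:1](/C1OCCO1)[CH3:5]>>C/[CH:10]=[N:4]/[N:7]=[CH:9]\[C:1](C1OCCO1)=[CH2:5]`, which bonds are new on the product side, and which are gone?

C10, the nitrile carbon, carries a methyl group and is triple-bonded to N4. C5, the carbon that gives up hydrogen, is a methyl carbon on C1. C1 also carries a ring substituent and is double-bonded to C9, which bears one hydrogen and is joined to N7.

The step drawn here, read from left to right, is a [1,6] shift of hydrogen from a methyl group, cis to the dipole on the far carbon of the vinyl group, to the nitrile carbon of an N-vinyl nitrile imine, giving an azine.

This shift is one of two rival steps of this nitrile imine, and this calculation does not show it to beat the other, ring closure to a 4H-pyrazole.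

The reactant has a formal positive charge on N4 and a formal negative charge on N7, and these two nitrogens are bonded to each other. The ring substituent is a five-membered ring of three carbons and two oxygens, attached through the carbon between the two oxygens. The product is an uncharged azine in which N4 and N7 each carry a double bond to carbon. The new bond is H5-C10: H5 passes from C5 to C10, which then carries the methyl group, the former H5 and N4. The bond that is gone is H5-C5, and C5 ends as a methylene end with two hydrogens. C5-C1 rises to a double bond. C1-C9 drops to a single bond. C9-N7 rises to a double bond. N4-C10, triple in the reactant, is drawn double in the product.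

Both levels are run on one set of geometries, from B3LYP-D3(BJ)/def2-SVP; the comparison is of electronic energies in the gas phase; reaction energies are differences between the reactant and the product, each at its lowest located minimum.

For this step the calculation gives a reaction energy of -18.0 kcal/mol at B3LYP-D3(BJ)/def2-SVP and of -23.5 kcal/mol at ωB97M-V/def2-TZVP: the reaction energy shifts by -5.5 kcal/mol.

Over 99 counted steps of this class, shifts run from -8.6 kcal/mol to -5.9 kcal/mol in eight cases of ten, with a median of -7.2 kcal/mol; not among those counted, this step lies over that span.

On a further step of the class, its reaction energy at B3LYP-D3(BJ)/def2-SVP less 7.2 kcal/mol stands for the one at ωB97M-V/def2-TZVP, give or take 1.4 kcal/mol (how far that span reaches from its median); the margin tells how well the one level can stand in for the other in this class, not how accurate either is.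

For this step the rule yields -18.0 kcal/mol less 7.2 kcal/mol, that is -25.2 kcal/mol; the value computed at ωB97M-V/def2-TZVP is -23.5 kcal/mol, a gap of 1.7 kcal/mol, outside the margin; the rule aside, 5.5 kcal/mol separates the value at B3LYP-D3(BJ)/def2-SVP from the value at ωB97M-V/def2-TZVP.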